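`c1cc([C:1]2=[CH:7][C@@H:4]([SiH3:2])[CH:3]=[CH:6]2)ccn1`

A: The silyl group sits on C4, a saturated ring carbon, with C3 and C7 as its ring neighbours. The pyridine ring sits on C1, which is bonded to C6 and C7 in a five-membered ring.

B: Write the step out for me.

A: It runs `c1cc([C:1]2=[CH:7][C@@H:4]([SiH3:2])[CH:3]=[CH:6]2)ccn1>>c1cc([C:1]2=[CH:6][C@H:3]([SiH3:2])[CH:4]=[CH:7]2)ccn1`.

B: What kind of step is that?

A: The step drawn here, read from left to right, is a [1,5]-sigmatropic shift of a silyl group around a cyclopentadiene ring.

B: Which bonds change?

A: Si2-C3 forms, Si2-C4 breaks, C4-C7 rises to a double bond, C6-C1 rises to a double bond, C3-C6 drops to a single bond and C1-C7 drops to a single bond.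

B: What would a forecaster working from the structures alone have said?

A: The forecaster reasoned that large, diffuse silicon orbitals would let the silyl group bridge two adjacent carbons. It expected the pyridine ring to trim the barrier slightly, since that ring would sit on neither migration terminus. The forecaster reasoned that the product was the mirror image of the reactant, so the two sides should be equal in energy.

B: Now the calculation. On what footing do we quote it?

A: For the numbers, what follows is electronic energy at ωB97M-V/def2-TZVP on geometries from B3LYP-D3(BJ)/def2-SVP in the gas phase wherever nothing else is named, with each barrier counted from the reactant at its lowest located minimum.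

B: How high is the climb?

A: The calculation gives a 12.7 kcal/mol barrier in electronic energy above the reactant at its lowest located minimum at ωB97M-V/def2-TZVP//B3LYP-D3(BJ)/def2-SVP in the gas phase.

B: The blind forecast of 15.0 kcal/mol for the barrier in electronic energy above the reactant at its lowest located minimum at ωB97M-V/def2-TZVP//B3LYP-D3(BJ)/def2-SVP in the gas phase lies 2.3 kcal/mol over the calculated value. What does zero-point energy do to that?

A: That kind of energy yields a 12.5 kcal/mol barrier in electronic energy with zero-point energy above the reactant at its lowest located minimum at ωB97M-V/def2-TZVP//B3LYP-D3(BJ)/def2-SVP in the gas phase.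

B: And enthalpy?

A: Here the step has a 12.0 kcal/mol barrier in enthalpy above the reactant at its lowest located minimum at ωB97M-V/def2-TZVP//B3LYP-D3(BJ)/def2-SVP in the gas phase.

B: Free energy?

A: The step carries a 13.1 kcal/mol barrier in free energy (harmonic, 1 atm) above the reactant at its lowest located minimum at ωB97M-V/def2-TZVP//B3LYP-D3(BJ)/def2-SVP in the gas phase.

B: What is a standard state, for the record?

A: It is the reference concentration of each dissolved species, or the reference pressure of a gas, to which a free energy is referred.

B: And with that reference changed?

A: The step then has a 13.1 kcal/mol barrier in free energy (harmonic, 1 M) above the reactant at its lowest located minimum at ωB97M-V/def2-TZVP//B3LYP-D3(BJ)/def2-SVP in the gas phase.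

B: Keep the geometries and swap the functional. What comes out?

A: Side by side, the barrier in electronic energy above the reactant at its lowest located minimum in the gas phase, always with the saddle point and the minima on both sides as optimised at B3LYP-D3(BJ)/def2-SVP, comes to 14.2 kcal/mol at B3LYP-D3(BJ)/def2-SVP, 12.3 kcal/mol at M06-2X/6-311+G(d,p), 14.1 kcal/mol at ωB97X-D/def2-SVP, 13.6 kcal/mol at ωB97X-D/def2-TZVP and 12.7 kcal/mol at ωB97M-V/def2-TZVP.

B: Where does the step lead?

A: The path has a reaction energy in electronic energy between the minima at the two ends of the path at ωB97M-V/def2-TZVP//B3LYP-D3(BJ)/def2-SVP in the gas phase that comes to 0.1 kcal/mol. The two sides show a reaction energy in electronic energy between the separate, relaxed molecules of the two sides at ωB97M-V/def2-TZVP//B3LYP-D3(BJ)/def2-SVP in the gas phase that comes to 0.0 kcal/mol.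

B: The blind forecast of 0.0 kcal/mol for the reaction energy in electronic energy between the separate, relaxed molecules of the two sides at ωB97M-V/def2-TZVP//B3LYP-D3(BJ)/def2-SVP in the gas phase is exactly the calculated value and counts as a hit.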